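Let us write the step on the board and read it from left to right, taking our time: `CC[C:2]#[N+:1][N-:3]C.COB(OC)[C:5]#[CH:4]>>CC[c:2]1[n:1][n:3](C)[cH:4][c:5]1B(OC)OC`. The forecaster reasoned that the donor character on the left of the arrow would sit mainly on carbon C2. As drawn, from left to right, this step is a 1,3-dipolar cycloaddition of a nitrile imine to an alkyne. Partner A is `CC[C:2]#[N+:1][N-:3]C`, which bears N1, C2 and N3, and partner B is `[CH:4]#[C:5]B(OC)OC`, which bears C4 and C5.

Before anyone reaches for a number, we read the drawing. In partner A, N1 stands between C2 and N3, C2 carries an ethyl group, and N3 carries a methyl group. In partner B, the triple bond joins C4 and C5, C5 carries the dimethoxyboryl group, and C4 carries a hydrogen. Two bonds form, C2-C5 and N3-C4. The drawn product holds a five-membered ring.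

Now we follow the forecaster's line of thought. The forecaster pictured partner A as an electron-rich, nucleophilic dipole. It reasoned that the boron group would draw electron density from the triple bond into the empty boron orbital, so that partner B would act as the acceptor. The forecaster judged that this match should ease the climb from the complex of the two partners. The forecaster assumed a single transition state for both new bonds. It reasoned that the new ring should make the step strongly exothermic, and it reasoned that this should push the transition state toward the reactants. The bonds there should be long and only partly formed, which would make the transition state early. The forecaster argued that nucleophilic C2 would attack C5, in the mistaken belief that negative charge would then build at C5 and could spread onto boron (attack at C5 builds that charge at C4, and the boron group makes C4 the electrophilic end). It concluded that C2-C5 should lead and be the shorter contact, and that N3-C4 should lag behind and be the longer one.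

Let us turn to the calculation, and to the geometry before any energy. The reacting atoms form a ring of five at the transition state. How wide apart are its two open contacts? The optimised structure has C2-C5 at 2.50 Å at the transition state. The forecast of 2.25 Å for C2-C5 was 0.25 Å too short. The other contact stands at N3-C4 at 2.19 Å. The forecast of 2.35 Å for N3-C4 was 0.16 Å too long. For comparison we write beside these the closed ring, with C2-C5 at 1.43 Å at the product end of the path and N3-C4 at 1.36 Å.

A distance on the board tells us only where the atoms are, so what about the bonding between them? By bond order is meant the Wiberg bond order in the IAO basis, by charge the IAO charge, at B3LYP-D3(BJ)/def2-SVP. The bond order of C2-C5 at the transition state, 0.17, is smaller than that of N3-C4, 0.28. Inside the partners, the bonds that carry the change stand at a bond order of 1.41 for N1-N3 at the transition state, a bond order of 2.12 for C2-N1 and a bond order of 2.57 for C5-C4.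

How far has each new bond come? C2-C5 has covered 12% of the way to its product bond order, and N3-C4 has covered 20% of the way to its product bond order. On average the two forming bonds stand at 16% of their change in bond order, and beside that we note a synchronicity of 0.76 at the transition state. The blind forecast that the transition state would be early holds: the saddle point is early.

What has happened to the charge between the two molecules at this point? Partner A has given up 0.14 e of charge at the transition state, and partner B has taken up 0.14 e of charge at the transition state.

Now the energies, and we fix the convention on the board. The level is ωB97M-V/def2-TZVP//B3LYP-D3(BJ)/def2-SVP in the gas phase, the energies are given in enthalpy and a barrier is counted from the complex of the two partners, unless something else is named. Each partner pays to take up its shape at the saddle point, and the electronic distortion energy of partner A at B3LYP-D3(BJ)/def2-SVP in the gas phase, 10.0 kcal/mol, is larger than that of partner B, 4.1 kcal/mol. Against these two costs we set an electronic interaction energy of -15.1 kcal/mol between the two distorted partners at the transition state at B3LYP-D3(BJ)/def2-SVP in the gas phase. Across the path from one minimum to the other, the calculation gives a -100.2 kcal/mol reaction energy in enthalpy between the minima at the two ends of the path at ωB97M-V/def2-TZVP//B3LYP-D3(BJ)/def2-SVP in the gas phase.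

That leaves the one height we have been waiting for. For the climb to the saddle point we get a barrier of 7.5 kcal/mol in enthalpy above the complex of the two partners at ωB97M-V/def2-TZVP//B3LYP-D3(BJ)/def2-SVP in the gas phase. The blind forecast of 11.0 kcal/mol for the barrier in enthalpy above the complex of the two partners at ωB97M-V/def2-TZVP//B3LYP-D3(BJ)/def2-SVP in the gas phase was 3.5 kcal/mol too high.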